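`CC[C@@H:3]1[CH:1]=[CH:7][S:5]1>>CC/[CH:3]=[CH:1]/[CH:7]=[S:5]`

`Fc1ccc([C@H:3]2[CH:1]=[CH:7][S:5]2)cc1>>Fc1ccc(/[CH:3]=[CH:1]/[CH:7]=[S:5])cc1`

The two reactions shown share their class: either one, taken from left to right as drawn, is a four-electron ring opening of a 2H-thiete.

The single change between the two structures is one group: an ethyl group in the ethyl member, a 4-fluorophenyl group in the 4-fluorophenyl member. The left-hand side of each reaction is a four-membered ring of three carbon atoms and one sulfur atom. Around that ring, C3 is bonded to C1 and to S5, C1 is double-bonded to C7, and C7 is bonded to S5. The right-hand side of each reaction is an open chain that runs from C3 through C1 and C7 to a terminal S5. In both members S5-C3 breaks, and the ring is gone with it. C1-C3 rises to a double bond, drawn with the group and C7 trans across it. S5-C7 also rises to a double bond, and C7-C1 drops to a single bond. C3 is a stereocentre on the left-hand side and an alkene carbon on the right-hand side. The changed group stands on C3 on both sides, directly on an atom whose bonds change. In the ethyl member a methylene carbon of the group is bonded to C3. In the 4-fluorophenyl member a carbon of the benzene ring is bonded to C3, and the fluorine stands on the ring carbon opposite that one, away from the atoms whose bonds change.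

For both members the reaction energy is taken between the reactant and the product, each at its lowest located minimum, right-hand side less left-hand side; the reaction energies compared come from the single level B3LYP-D3(BJ)/def2-SVP, for the gas phase; lower means further towards the negative; at 1.0 kcal/mol or less apart, two reaction energies are too close to call; reactants and products keep the structures optimised at B3LYP-D3(BJ)/def2-SVP, where their harmonic frequencies are computed as well; free energy is meant at 298.15 K, with each molecule as an ideal gas at 1 atm.

In electronic energy the reaction energy of the ethyl member is -10.2 kcal/mol and that of the 4-fluorophenyl member -14.7 kcal/mol, so that the 4-fluorophenyl member lies 4.5 kcal/mol lower.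

In free energy the ethyl member shows a reaction energy of -11.0 kcal/mol, the 4-fluorophenyl member one of -15.1 kcal/mol, so that the 4-fluorophenyl member lies 4.1 kcal/mol lower.

Run the 4-fluorophenyl member's reaction forwards and the ethyl member's backwards, on paper: the energy of that exchange is the 4-fluorophenyl member's reaction energy less the ethyl member's.

The shifts from electronic energy to free energy are -0.8 kcal/mol (the ethyl member) and -0.4 kcal/mol (the 4-fluorophenyl member); the difference reads -4.5 kcal/mol in electronic energy and -4.1 kcal/mol in free energy and so changes by 0.4 kcal/mol.

For 87 counted pairs from 82 reactions of the class, one reaction energy shifts by 0.7 kcal/mol and a pair's difference by 0.3 kcal/mol (median sizes); in eight pairs out of ten the difference changes by 0.7 kcal/mol at most; a lower member is named in electronic energy in 64 pairs; in free energy that member stays lower in 63, gives way in none, and the call is too close in 1; the pairs counted for the class include this pair.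

In the case of one more pair from this class, carry the difference in electronic energy over unchanged; eight times out of ten the difference in free energy lies within 0.7 kcal/mol of that; of the 64 ranked pairs the ranking survives in 63; for a single reaction energy the median shift is 0.7 kcal/mol: at least twice a difference's 0.3 kcal/mol; agreement between the two settings is counted; the accuracy of the harmonic treatment is a separate matter.

In this pair the difference changes by 0.4 kcal/mol, within the rule's 0.7 kcal/mol; the ranking is the same both times: the 4-fluorophenyl member lies lower in electronic energy and in free energy.

How often such an estimate holds was counted on some computed cases of the class; for further cases it may hold less often.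

On the same geometries the more reliable ωB97M-V/def2-TZVP gives an electronic reaction energy of -7.1 kcal/mol for the 4-fluorophenyl member.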